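Two bonds have to be made and none has to be broken in the step we have on the board, `C[C:1]#[N+:8][CH2-:9].Fc1ccc([C:5]#[CH:3])cc1>>C[C:1]1=[N:8][CH2:9][C:5](c2ccc(F)cc2)=[CH:3]1`: C1-C3 forms and C9-C5 forms. Let us read the atoms off the drawing. C1 carries the methyl group and is bonded to N8. C9 is the methylene end on N8, and it bears the negative formal charge while N8 bears the positive one. On the other partner, C3 is the alkyne carbon with the hydrogen, and C5 is the alkyne carbon that bears the fluorophenyl ring. C3-C5 drops to a double bond, and so does C1-N8. The product has a ring of five atoms, C1, C3, C5, C9 and N8, and its drawing has no formal charges left.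

As drawn, from left to right, this step is a 1,3-dipolar cycloaddition of a nitrile ylide to an alkyne.

The saddle point and the minima on both sides were optimised at B3LYP-D3(BJ)/def2-SVP, and every other level we write up here is a single point on those geometries. Two questions are open for us. How high is the barrier of this step, and how far does that number differ from level to level?

What follows is electronic energy at B3LYP-D3(BJ)/def2-SVP in the gas phase, with each barrier counted from the separated molecules, wherever nothing else is named.

We take the levels one name after the other, and under each name one basis set after the other. Our first single point is M06-2X/6-31G(d). In electronic energy in the gas phase, the change from B3LYP-D3(BJ)/def2-SVP to M06-2X/6-31G(d)//B3LYP-D3(BJ)/def2-SVP raises the barrier, counted from the separated molecules, by 1.1 kcal/mol. The next level on the board is M06-2X/def2-TZVP, which keeps the name and takes another basis set. In electronic energy in the gas phase, the change from B3LYP-D3(BJ)/def2-SVP to M06-2X/def2-TZVP//B3LYP-D3(BJ)/def2-SVP raises the barrier, counted from the separated molecules, by 3.4 kcal/mol. Now we turn to the second name, and we write down PBE0-D3(BJ)/def2-SVP. In electronic energy in the gas phase, the change from B3LYP-D3(BJ)/def2-SVP to PBE0-D3(BJ)/def2-SVP//B3LYP-D3(BJ)/def2-SVP lowers the barrier, counted from the separated molecules, by 1.3 kcal/mol. That leaves PBE0-D3(BJ)/def2-TZVP for the end of the row. In electronic energy in the gas phase, the change from B3LYP-D3(BJ)/def2-SVP to PBE0-D3(BJ)/def2-TZVP//B3LYP-D3(BJ)/def2-SVP moves the barrier, counted from the separated molecules, by 0.2 kcal/mol: the two values count as about the same.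

With the shifts on the board, we can ask for the barriers themselves, in the same order. One set of structures, the saddle point and the minima on both sides as optimised at B3LYP-D3(BJ)/def2-SVP, gives a barrier in electronic energy above the separated molecules in the gas phase of 4.8 kcal/mol at B3LYP-D3(BJ)/def2-SVP, 5.9 kcal/mol at M06-2X/6-31G(d), 8.2 kcal/mol at M06-2X/def2-TZVP, 3.5 kcal/mol at PBE0-D3(BJ)/def2-SVP and 5.0 kcal/mol at PBE0-D3(BJ)/def2-TZVP.

Now we walk to the other end of the path and ask what the whole step is worth, from the two separate partners to the ring. The calculation arrives at a -94.4 kcal/mol reaction energy at B3LYP-D3(BJ)/def2-SVP in the gas phase, in electronic energy, between the separate, relaxed molecules of the two sides for this step. Next in our order stands a -101.0 kcal/mol reaction energy at M06-2X/6-31G(d)//B3LYP-D3(BJ)/def2-SVP in the gas phase, in electronic energy, between the separate, relaxed molecules of the two sides. After that we write down a -93.0 kcal/mol reaction energy at M06-2X/def2-TZVP//B3LYP-D3(BJ)/def2-SVP in the gas phase, in electronic energy, between the separate, relaxed molecules of the two sides. The fourth entry on the board is a -105.2 kcal/mol reaction energy at PBE0-D3(BJ)/def2-SVP//B3LYP-D3(BJ)/def2-SVP in the gas phase, in electronic energy, between the separate, relaxed molecules of the two sides. We close the column with a -101.2 kcal/mol reaction energy at PBE0-D3(BJ)/def2-TZVP//B3LYP-D3(BJ)/def2-SVP in the gas phase, in electronic energy, between the separate, relaxed molecules of the two sides.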